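In `O=[S@@:5]1[O:9][CH2:7][CH:1]=[CH:8][C@@H:2]1c1c(F)c(F)c(F)c(F)c1F>>O=[S:5]=[O:9].Fc1c(F)c(F)c(/[CH:2]=[CH:8]\[CH:1]=[CH2:7])c(F)c1F`, C2-S5 and C7-O9 break, C2-C8, C1-C7 and O9-S5 each rise to a double bond, and C8-C1 drops to a single bond. As drawn, from left to right, this step is a retro-hetero-Diels-Alder loss of sulfur dioxide from a sultine to a diene.

What is the reactant? It is a six-membered ring that runs from S5 through O9, C7, C1, C8 and C2 back to S5. Sulfur S5 bears one oxygen outside the ring, doubly bonded, and O9 inside it, singly bonded. C7 is a methylene carbon between O9 and C1. C1 and C8 share the double bond of the ring, and each bears one hydrogen. C2 stands between C8 and S5 and bears one hydrogen and a pentafluorophenyl ring. S5 and C2 are both drawn as stereocentres.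

What sits at the reacting atoms? Among the four ring carbons, C2 alone bears a group other than hydrogen. Five fluorines fill every free position of the pentafluorophenyl ring, and none of its bonds stands among those that change.

What is new in the products? Two molecules stand in place of the one ring. In sulfur dioxide, S5 bears O9 and its outer oxygen, each doubly bonded. The other molecule is an open-chain diene with double bonds at C2-C8 and C1-C7, linked by the single bond C8-C1. C7 is now a terminal methylene carbon. The C2-C8 double bond is drawn cis, with the pentafluorophenyl ring and C1 on one side.

Gas phase, electronic energies, barriers from the reactant at its lowest located minimum; the geometries come from B3LYP-D3(BJ)/def2-SVP. The path computed for this step runs through the exo saddle point. This step's barrier is 21.2 kcal/mol at B3LYP/def2-SVP and 19.2 kcal/mol at B3LYP-D3(BJ)/def2-SVP: it moves by -2.0 kcal/mol. Of its class 78 steps are computed alike: for them that move has a median of -0.6 kcal/mol, and eight of ten lie between -2.1 kcal/mol and +0.3 kcal/mol: this step lies inside that span. In eight of ten or more of these steps the class's median, added to the barrier at B3LYP/def2-SVP, gave the barrier at B3LYP-D3(BJ)/def2-SVP to within 1.5 kcal/mol: on a next step of the class computed alike allow for that much. On this step itself 21.2 kcal/mol with the median added gives 20.6 kcal/mol, 1.4 kcal/mol from the 19.2 kcal/mol at B3LYP-D3(BJ)/def2-SVP: within that allowance. With the geometries unchanged, a better level, ωB97M-V/def2-TZVP, gives this step a barrier of 29.3 kcal/mol.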